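On seeing the structures, the forecaster thought of a cycloaddition in which a three-atom unit would add across a carbon-carbon double bond. The reaction as drawn is `CC(=O)[C:8]#[N+:5][O-:4].CS(=O)(=O)[C:2](C)=[CH2:7]>>CC(=O)[C:8]1=[N:5][O:4][C@@:2](C)(S(C)(=O)=O)[CH2:7]1`. To fix the names, partner A is `CC(=O)[C:8]#[N+:5][O-:4]`, which bears O4, N5 and C8, and partner B is `[CH2:7]=[C:2](C)S(C)(=O)=O`, which bears C2 and C7.

What must happen can be read off the drawing. C8-C7 forms and O4-C2 forms, and the product holds a ring of five atoms made of C8, N5, O4, C2 and C7. C8 carries an acetyl group. C2 carries a methyl group and a methylsulfonyl group, while C7 is a plain methylene end.

How long would the two new bonds be at the saddle point? The forecaster reasoned that C7 was the open end of the alkene and the electronically suited partner for C8. It thought that O4 had to close onto a carbon bearing two substituents. The carbon-carbon contact was therefore expected to be the tighter of the two, and the carbon-oxygen contact was expected to stay longer.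

How high would the barrier be? The forecaster argued that the acetyl group and the sulfonyl group would both pull the frontier orbitals down, and that this would make the orbital match poorer. It reasoned that the two substituents on C2 would add some further cost. Against this, the forecaster judged additions of this kind to be easy by nature, and it expected much energy to be released when two sigma bonds replace pi bonding. From that release the forecaster inferred that the saddle point should come early, with both new bonds still long.

Now to the optimised saddle point, where the reacting atoms form a ring of five atoms. The carbon-carbon contact comes out as C8-C7 measuring 2.18 Å at the transition state. On this distance, the forecast of 2.18 Å for C8-C7 is exactly the calculated value and counts as a hit.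

The other contact is the one from oxygen to the substituted carbon. The geometry has O4-C2 measuring 2.42 Å. The forecast of 2.55 Å for O4-C2 is 0.13 Å longer than the calculated value and counts as a hit. For scale, the finished ring shows C8-C7 measuring 1.51 Å at the product end of the path and O4-C2 measuring 1.44 Å.

How far has the bonding come at that point? A convention is needed here: charges are IAO charges and bond orders are Wiberg bond orders in the IAO basis, at B3LYP-D3(BJ)/def2-SVP. By that count, C8-C7 has covered 30% of the way to its product bond order at the transition state, and O4-C2 has covered 19% of the way to its product bond order. Over the pair, the two forming bonds have made 25% of their change in bond order on average. As to where the saddle point lies on the path, the blind forecast that the transition state would be early holds: this is an early transition state.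

What does it cost to get there? For the energies, what follows is electronic energy with zero-point energy at ωB97M-V/def2-TZVP on geometries from B3LYP-D3(BJ)/def2-SVP in the gas phase wherever nothing else is named, with each barrier counted from the separated molecules. Splitting the climb into parts, the 16.0 kcal/mol of electronic energy to distort partner A, the 6.0 kcal/mol of electronic energy to distort partner B and the electronic interaction energy of -16.9 kcal/mol between them add up to the barrier of 5.1 kcal/mol in electronic energy above the separated molecules at B3LYP-D3(BJ)/def2-SVP in the gas phase. The frontier orbitals can be set beside this: the gap from the HOMO of partner A to the LUMO of partner B at B3LYP-D3(BJ)/def2-SVP, 6.7 eV, is larger than the gap from the HOMO of partner B to the LUMO of partner A at B3LYP-D3(BJ)/def2-SVP, 5.4 eV. Charge flow between the partners is seen in a net charge of -0.01 e on partner A at the transition state and a net charge of 0.01 e on partner B at the transition state.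

The overall energy change of the ring closure is a reaction energy in electronic energy with zero-point energy between the separate, relaxed molecules of the two sides at ωB97M-V/def2-TZVP//B3LYP-D3(BJ)/def2-SVP in the gas phase that comes to -53.1 kcal/mol.

That leaves the height of the barrier itself. The calculation arrives at an 11.6 kcal/mol barrier in electronic energy with zero-point energy above the separated molecules at ωB97M-V/def2-TZVP//B3LYP-D3(BJ)/def2-SVP in the gas phase. Set against this number, the blind forecast of 12.5 kcal/mol for the barrier in electronic energy with zero-point energy above the separated molecules at ωB97M-V/def2-TZVP//B3LYP-D3(BJ)/def2-SVP in the gas phase lies 0.9 kcal/mol over the calculated value and counts as a hit.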